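Start with the drawing: `Cc1nc2c(CCc3ccccc3)cccn2c1[S@@:1]([CH2:2][CH:8]=[CH2:3])=[O:6]>>c1ccc(cc1)CCc1c2nc(C)c(n2ccc1)[S:1][O:6][CH2:3][CH:8]=[CH2:2]`. On the left, S1 carries three groups: O6, the allyl group through its methylene carbon C2, and a ring carbon of the fused bicycle. That ring carbon sits between the ring-fusion nitrogen and the carbon bearing the methyl group. The allyl group runs C2, C8, C3, and C3 is the terminal methylene of its double bond. The phenylethyl chain stands on the six-membered ring, and no reacting atom carries it. Read along the atoms O6, S1, C2, C8 and C3, and the oxygen and the terminal methylene are the two ends of one chain.

On the right, S1 holds the ring carbon and O6, O6 holds C3, and the double bond has moved. So C3-O6 forms and C2-S1 breaks. C8-C2 turns into a double bond, C3-C8 turns into a single bond, and S1-O6 falls to a single bond. As drawn, the step is a [2,3]-sigmatropic shift of an allyl sulfoxide.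

As a chemist planning with this compound, I have a short list of questions. How long are the forming and breaking bonds at the saddle point? How far has each bond changed there? Which of the two has come further? How high does the barrier lie, and where does the step finish?

Take the lengths. The optimised structure shows a C3-O6 distance of 1.99 Å and C2-S1 at 2.44 Å at the saddle. For comparison, the computation yields C2-S1 at 1.83 Å at the path's reactant end and a C3-O6 distance of 1.43 Å at the end of the path.

Now for how far each bond has changed: the bond orders are of Wiberg's kind, taken from GFN2-xTB. The two bonds that are made and broken appear as C3-O6 with a bond order of 0.35 at the saddle point and C2-S1 with a bond order of 0.34. What about the bonds that are drawn as switching between single and double? The same structure carries S1-O6 with a bond order of 1.59, C8-C2 with a bond order of 1.51 and C3-C8 with a bond order of 1.43.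

Now the energies: barriers count from the starting minimum, in gas-phase electronic energy, unless said otherwise. The origin of both energies and geometries is OrbMol v2, which is a neural network potential. For the sulfoxide on the left, the climb comes out as a 24.7 kcal/mol barrier. The balance of the step is a reaction energy of -7.9 kcal/mol, from start to end of the path. The path was followed from one initial conformer. The potential imitates ωB97M-V/def2-TZVPD. The energy of the saddle point was lowered by three tenths of a kcal/mol, to match DFT on steps of this kind. The sign of the gas-phase reaction energy is no guide to solution, where an allylic sulfoxide is as a rule favoured over its sulfenate, though less so with an electron-poor ring on sulfur.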